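What does this step do to the molecule, and how high is its barrier?

Let us begin with the drawing, `CC(C)/[C:9](C)=[N:5]\[C:1](=O)[NH:2]C>>CC(C)[C:9](C)([N:5]=[C:1]=O)[NH:2]C`: C9 carries an isopropyl group and a methyl group and stands in a double bond to N5, N5 is joined to C1, and C1 carries a carbonyl oxygen and N2, which bears a methyl group and one hydrogen. In this step a carbon-nitrogen bond forms, a carbon-nitrogen bond breaks, a carbon-nitrogen single bond becomes a double bond and a carbon-nitrogen double bond becomes a single bond; the steps of its class, steps that start from one molecule, taken from a public data set and computed anew, all share this pattern of bonds between the same elements. Membership goes by the changing bonds and by which of them share an atom, not by what else the molecule bears; the largest member has 10 non-hydrogen atoms.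

The reactant `C[NH:2][C:1](=O)/[N:5]=[C:9](/C)C(C)C` is an open chain with no ring in it. C9 is an imine carbon, and N5 links it to the carbonyl carbon C1, so the imine nitrogen N5 and the methylamino nitrogen N2 both stand on C1. Neither C9 nor N5 bears a hydrogen, and C1 bears none either. The methylamino group changes its carbon in this step, from C1 to C9, and C9 lies two bonds away from C1 across N5. The N2-C1 bond breaks. The new N2-C9 bond forms. C9-N5 drops to a single bond, and C1-N5 rises to a double bond. At the saddle point the reacting atoms N2, C1, N5 and C9 form a ring of four atoms. The product `C[NH:2][C:9](C)([N:5]=[C:1]=O)C(C)C` is an isocyanate: C1 now stands between N5 and its oxygen with a double bond to each, and C9 is a saturated carbon bearing four groups, namely the isopropyl group, the methyl group, N5 and the methylamino nitrogen N2.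

Electronic energies in the gas phase, barriers from the minimum at the reactant end of the path; both levels on geometries from B3LYP-D3(BJ)/def2-SVP. 45.4 kcal/mol at B3LYP/def2-SVP, 43.7 kcal/mol at B3LYP-D3(BJ)/def2-SVP: this step's barrier moves by -1.7 kcal/mol between the two. Eight of ten of the 116 steps of its class computed alike show a move between -2.3 kcal/mol and 0.0 kcal/mol, with a median of -0.7 kcal/mol: this step lies inside that span. A median move of -0.7 kcal/mol is less than the scatter around it: the allowance counts for more than the median; for a next step computed alike expect the barrier at B3LYP-D3(BJ)/def2-SVP within 1.6 kcal/mol of its barrier at B3LYP/def2-SVP plus the class's median: the sum lay that near in eight of ten or more of the steps counted. This step itself: 45.4 kcal/mol at B3LYP/def2-SVP against 43.7 kcal/mol at B3LYP-D3(BJ)/def2-SVP, 1.7 kcal/mol apart; with the median added 44.7 kcal/mol, 1.0 kcal/mol apart: within the allowance. The 116 steps counted include this step.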